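The forecaster could see the drawn structures and the bonds that change, along with the level and the medium, and it could see no number from the calculation. The step as drawn runs `c1ccc([C:2]2=[CH:1][CH:8]=[CH:9]C2)cc1.FC(F)[CH:7]=[O:6]>>FC(F)[C@@H:7]1[C@@:2]2(c3ccccc3)C[C@H:9]([CH:8]=[CH:1]2)[O:6]1`. As drawn, from left to right, this step is a hetero-Diels-Alder reaction of a diene with a heterodienophile. Partner A is `[CH:8]1=[CH:9]C[C:2](c2ccccc2)=[CH:1]1`, which bears C1, C2, C8 and C9, and partner B is `[O:6]=[CH:7]C(F)F`, which bears O6 and C7.

Read the drawing as a chemist planning the reaction would. Partner A is a five-membered carbon ring whose double bonds are C2-C1 and C8-C9. A ring methylene joins C2 to C9, and C2 carries the phenyl group. Partner B is an aldehyde: its carbon, C7, carries a difluoromethyl group and is double-bonded to O6. Two bonds form, C2-C7 and C9-O6, so the ring methylene ends up as a one-carbon bridge in a bicyclic ether. C1-C8 rises to a double bond, while C2-C1, C8-C9 and C7-O6 each drop to a single bond.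

The forecaster reasoned that the difluoromethyl group would pull electron density out of the aldehyde and make C7 a good electrophile. It expected the diene to do the donating, with the phenyl group on C2 raising its donor orbital. It thought that group should also place the largest orbital coefficient at C2, which is probably mistaken, as a phenyl group on a diene terminus usually puts it at the far terminus, here C9. The forecaster concluded that the C2-C7 contact should be the more advanced of the two. It reasoned that oxygen would form its bond late in additions of this sort, so C9-O6 should stay clearly longer at the saddle point. A reactive cyclic diene meeting an activated aldehyde should have a barrier well below that of a simple alkene cycloaddition. It expected the transition state to sit roughly midway along the reaction, even with the two contacts unequal.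

Energies come next. What follows is electronic energy at ωB97X-D/def2-SVP on geometries from B3LYP-D3(BJ)/def2-SVP in the gas phase, with each barrier counted from the separated molecules, wherever nothing else is named. A first figure for the climb is an 11.2 kcal/mol barrier at B3LYP-D3(BJ)/def2-SVP in the gas phase, in electronic energy, above the separated molecules. Split by partner, the 24.0 kcal/mol of electronic energy to distort partner A, the 16.0 kcal/mol of electronic energy to distort partner B and the electronic interaction energy of -28.8 kcal/mol between them add up to the barrier of 11.2 kcal/mol in electronic energy above the separated molecules at B3LYP-D3(BJ)/def2-SVP in the gas phase. The second figure for the climb is a 13.1 kcal/mol barrier at ωB97X-D/def2-SVP//B3LYP-D3(BJ)/def2-SVP in the gas phase, in electronic energy, above the separated molecules. The blind forecast of 21.0 kcal/mol for the barrier in electronic energy above the separated molecules at ωB97X-D/def2-SVP//B3LYP-D3(BJ)/def2-SVP in the gas phase lies 7.9 kcal/mol over the calculated value. The complete step carries a -17.7 kcal/mol reaction energy at ωB97X-D/def2-SVP//B3LYP-D3(BJ)/def2-SVP in the gas phase, in electronic energy, between the separate, relaxed molecules of the two sides.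

Now the geometry. The saddle point is endo, and its reacting atoms form a ring of six atoms. The optimised structure there has C2-C7 at 2.01 Å at the transition state. The forecast of 2.08 Å for C2-C7 is 0.07 Å longer than the calculated value and counts as a hit. The oxygen contact stands with C9-O6 at 1.98 Å. The forecast of 2.40 Å for C9-O6 is 0.42 Å longer than the calculated value. For scale, the product has C2-C7 at 1.58 Å at the product end of the path and C9-O6 at 1.46 Å.

How far have the bonds come? The charges are IAO charges and the bond orders are of Wiberg's kind, in the IAO basis, at B3LYP-D3(BJ)/def2-SVP. The two forming bonds show a C2-C7 bond order of 0.48 at the transition state and a C9-O6 bond order of 0.39. The bonds of the diene ring show a C1-C8 bond order of 1.51, a C2-C1 bond order of 1.27 and a C8-C9 bond order of 1.35. The carbon-oxygen bond of the aldehyde shows a C7-O6 bond order of 1.38. C2-C7 has made 51% of its change in bond order, and C9-O6 has made 43% of its change in bond order. The two forming bonds have made 47% of their change in bond order on average. As to the look of the saddle point, the blind forecast that the transition state would be central holds: this is a central transition state.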